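`C[N:8]1C[C:2](C#N)=[N:4][C:6]1=O`

Two bonds do the main work in this step: N8-C2 forms and N8-C6 breaks. The starting material `C[N:8]1C[C:2](C#N)=[N:4][C:6]1=O` is a five-membered ring in which N8, the nitrogen that carries the methyl group, is joined to the carbonyl carbon C6. C6 in turn is bonded to N4, and N4 is double-bonded to C2, the carbon that bears the cyano group. A methylene group links C2 back to N8. In the product `C[N:8]1C[C:2]1(C#N)[N:4]=[C:6]=O` N8 has let go of C6 and is attached to C2, so N8, the methylene carbon and C2 now make up a three-membered ring. As drawn, C2-N4 drops to a single bond and C6-N4 rises to a double bond, which leaves an isocyanate group hanging from C2 next to the cyano group.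

At the saddle point the reacting atoms N8, C2, N4 and C6 form a ring of four atoms. The geometries of that saddle point and of the minima on both sides come from B3LYP-D3(BJ)/def2-SVP.

For somebody who only wants to know what this ring contraction costs, the questions are plain. How high is the barrier at the level that gave the geometries? What do the other levels make of the same step? By how much does the number move from one level to the next?

A word on conventions comes before any energy: what follows is electronic energy at B3LYP-D3(BJ)/def2-SVP in the gas phase wherever nothing else is named, with each barrier counted from the minimum at the reactant end of the path.

On the barrier itself, with the saddle point and the minima on both sides kept as optimised at B3LYP-D3(BJ)/def2-SVP, the barrier in electronic energy above the minimum at the reactant end of the path in the gas phase comes to 69.5 kcal/mol at B3LYP-D3(BJ)/def2-SVP, 69.7 kcal/mol at B3LYP/def2-SVP, 68.9 kcal/mol at M06-2X/def2-TZVP and 68.8 kcal/mol at ωB97M-V/def2-TZVP.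

The reaction energy is the other quantity of interest, counted level by level. The geometry's own level yields a reaction energy in electronic energy between the minima at the two ends of the path at B3LYP-D3(BJ)/def2-SVP in the gas phase that comes to 30.7 kcal/mol. Next in line stands a reaction energy in electronic energy between the minima at the two ends of the path at B3LYP/def2-SVP//B3LYP-D3(BJ)/def2-SVP in the gas phase that comes to 30.5 kcal/mol. A further single-point calculation returns a reaction energy in electronic energy between the minima at the two ends of the path at M06-2X/def2-TZVP//B3LYP-D3(BJ)/def2-SVP in the gas phase that comes to 26.2 kcal/mol. The remaining one has a reaction energy in electronic energy between the minima at the two ends of the path at ωB97M-V/def2-TZVP//B3LYP-D3(BJ)/def2-SVP in the gas phase that comes to 29.4 kcal/mol.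

Now the shifts of the barrier against the geometry's own level, in the same order. To begin, in electronic energy in the gas phase, the change from B3LYP-D3(BJ)/def2-SVP to B3LYP/def2-SVP//B3LYP-D3(BJ)/def2-SVP moves the barrier, counted from the minimum at the reactant end of the path, by 0.2 kcal/mol, which counts as about the same. Then, in electronic energy in the gas phase, the change from B3LYP-D3(BJ)/def2-SVP to M06-2X/def2-TZVP//B3LYP-D3(BJ)/def2-SVP moves the barrier, counted from the minimum at the reactant end of the path, by 0.6 kcal/mol, which counts as about the same. Finally, in electronic energy in the gas phase, the change from B3LYP-D3(BJ)/def2-SVP to ωB97M-V/def2-TZVP//B3LYP-D3(BJ)/def2-SVP moves the barrier, counted from the minimum at the reactant end of the path, by 0.7 kcal/mol, which counts as about the same.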